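The question: how high is the barrier of the step `C[C:5]1=[CH:4][C@H:6]([SiH3:3])[CH:2]=[CH:9]1>>C[C:5]1=[CH:9][C@@H:2]([SiH3:3])[CH:6]=[CH:4]1`, and how far does that height depend on the surroundings?

The reactant ring holds five carbon atoms and two double bonds. C6 is the saturated ring atom, and it carries the silyl group and one hydrogen. Its ring neighbours are C4 and C2, and each of them carries one hydrogen. C4 is double-bonded to C5, which bears the methyl group, and C2 is double-bonded to C9, which bears a hydrogen. C5 and C9 are joined by a single bond, so the two double bonds form a diene whose ends are closed by C6. The methyl group stands two bonds away from C6 along the path through C4, and two bonds away from C2 along the path through C9.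

In the product the silicon is bonded to C2, and C2 has become the saturated ring atom. C2 and C6 are bonded to each other in both structures, and the silyl group ends up at the other end of that ring bond. The double bonds of the product lie between C4 and C6 and between C5 and C9. Each hydrogen stays on its carbon, and the methyl group stays on C5. Read without labels, `CC1=C[C@H]([SiH3])C=C1` and `CC1=C[C@@H]([SiH3])C=C1` differ in the stereo mark at the silyl-bearing carbon alone, so the two are mirror images of one another.

Each number in a solvent rests on single points at the gas-phase geometries, in electronic energy at B3LYP-D3(BJ)/def2-SVP, and is set against the gas phase; the barrier is counted from the minimum at the reactant end of the path; up to 0.5 kcal/mol counts as about the same.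

For this passage of the silyl group from C6 to C2, the calculation finds a barrier of 14.9 kcal/mol in the gas phase.

In the conductor-like model acetonitrile lowers the barrier by 0.3 kcal/mol and toluene lowers it by 0.1 kcal/mol: both count as about the same as in the gas phase.

In SMD acetonitrile lowers the barrier by 0.2 kcal/mol and toluene leaves it unchanged to the tenth of a kcal/mol: both count as about the same as in the gas phase.

For each solvent the two continuum models, the conductor-like one and SMD, give barriers within 0.5 kcal/mol of each other.

Charges are IAO charges.

The labelled atoms are the silicon Si3 and the ring carbons C2, C4, C5, C6 and C9: Si3-C6 breaks, Si3-C2 forms, C6-C4 rises to a double bond, C9-C5 rises to a double bond, C2-C9 drops to a single bond and C5-C4 drops to a single bond.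

At the transition state the labelled atoms bear about as much charge, signs aside, as at the reactant end of the path.

In every 100 steps computed alike whose labelled atoms bear about as much charge, signs aside, at the transition state, acetonitrile in the conductor-like model lowers the barrier in 48, raises it in 17 and leaves it about the same in 35: this step belongs to the 35 with about the same barrier; in SMD acetonitrile leaves this step's barrier about the same.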